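`C([N:3](C(N(C)C)=O)[CH:2]1[CH2:6][CH2:8][N:4]([CH2:7][CH2:9]1)[C:5](=O)[O:1]CC)c1cc([N+]([O-])=O)ccc1O`

On N4 of the piperidine ring sits an ethyl carbamate, joined through C5, with O1 carrying the ethyl group. On C2, across the ring, sits N3, a tertiary nitrogen that holds a carbonyl bearing a dimethylamino group and also a benzyl arm. The benzene ring of that arm carries a hydroxyl group on the carbon beside the arm and a nitro group opposite the hydroxyl. You asked what moves in this molecule, and those are the neighbours that ride along with the answer. Here it is: `C([N:3](C(N(C)C)=O)[CH:2]1[CH2:6][CH2:8][N:4]([CH2:7][CH2:9]1)[C:5](=O)[O:1]CC)c1cc([N+]([O-])=O)ccc1O`

The motion is a piperidine ring passing out of its chair. The atoms that fold are the ring's own, C8-C6-C2-C9-C7-N4, closing through the N4-C8 bond, and every bond survives the walk. C2 and N4 are opposite corners, with C6 and C8 along one side and C9 and C7 along the other, and each corner carries its group through the motion. The source of both energies and geometries is OrbMol v2, which is a neural network potential.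

The drawing leaves several things open. Does the group on C2 begin pointing outward from the ring or upward from it? What shape does the ring reach at the end of the step? How deep does the puckering run along the way? Does N4 stay flat as the ring bends, and does the carbamate stay flat about its C5-N4 bond? And what does the walk cost?

N3 on C2 is equatorial in the starting chair. A chair lies at the start and a twist-boat at the end. The ring's puckering amplitude goes from 0.56 Å in the chair to 0.61 Å at the top of the barrier and to 0.77 Å in the twist-boat. At the top of the barrier the angle sum at N4 comes to 360°; it is about 360° in the chair and about 360° in the twist-boat. The departure from flat about C5-N4 is about 0° at the top of the barrier. The potential was trained to match ωB97M-V in def2-TZVPD.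

Now for the energies, read along the same three points. The scale is gas-phase electronic energy, from the first minimum. The walk passes over a saddle point 7.8 kcal/mol above the start. The path was followed from a single initial conformer. The end lies 5.1 kcal/mol above the start. A walker in the last shape faces 2.7 kcal/mol for the reverse step. The step stops before the other chair, which was left out.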